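Let us put the step on the board and read it slowly: `COC[N:2]=[N+:4]=[N-:5].C[C:3]#[C:1]c1ccoc1>>COC[n:2]1[n:4][n:5][c:3](C)[c:1]1-c1ccoc1`. The forecaster reasoned straight away that neither molecule carried a strong activating group. As drawn, from left to right, this step is a 1,3-dipolar cycloaddition of an azide to an alkyne. Partner A is `COC[N:2]=[N+:4]=[N-:5]`, which bears N2, N4 and N5, and partner B is `C[C:3]#[C:1]c1ccoc1`, which bears C1 and C3.

We read the drawing together, atom by atom. N2 carries the methoxymethyl chain, N4 sits in the middle of the azide, and N5 is its terminal nitrogen. C1 carries the furyl ring, C3 carries the methyl group, and the two carbons are the ends of the triple bond. Two bonds form, N2-C1 and N5-C3, and the drawing shows no bond that breaks. So the two ends of the azide join the two ends of the alkyne, and the product has a ring of five atoms: N2, N4, N5, C3 and C1. All three substituents stay where they are.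

Now we follow the forecaster, who has only this drawing to go on. The forecaster judged that the methyl group on C3 would raise the barrier slightly. It reasoned that the furyl ring on C1 would conjugate with the triple bond and donate mildly. It thought the methoxymethyl chain on N2 would have little electronic effect. The forecaster concluded that the barrier would be that of two unactivated partners.

Then the forecaster pictured the geometry at the saddle point. It expected both forming bonds to be long. It mistook N5 for the more nucleophilic end, which in an azide is the substituted nitrogen, and reasoned that N5 would pair with the more electron-rich carbon, C3. That bond should therefore be the shorter one. On that view, N2-C1 should be the longer one, with the furyl ring at C1 and the supposedly less reactive substituted nitrogen at N2. The forecaster inferred an early transition state because ring formation would be strongly exothermic and the forming bonds would still stand far from their final lengths.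

Now we leave the drawing and turn to the calculation. The level is ωB97M-V/def2-TZVP//B3LYP-D3(BJ)/def2-SVP in the gas phase, the energies are given in electronic energy and a barrier is counted from the separated molecules, unless something else is named. How high is the climb? We begin with a barrier of 14.4 kcal/mol at B3LYP-D3(BJ)/def2-SVP in the gas phase, in electronic energy, above the separated molecules. The climb we want to weigh is a barrier of 19.8 kcal/mol at ωB97M-V/def2-TZVP//B3LYP-D3(BJ)/def2-SVP in the gas phase, in electronic energy, above the separated molecules. The blind forecast of 26.5 kcal/mol for the barrier in electronic energy above the separated molecules at ωB97M-V/def2-TZVP//B3LYP-D3(BJ)/def2-SVP in the gas phase turned out 6.7 kcal/mol too high.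

Where does the cost of reaching the saddle point sit? The electronic distortion energy of partner B at B3LYP-D3(BJ)/def2-SVP in the gas phase, 10.6 kcal/mol, is smaller than that of partner A, 19.6 kcal/mol. Against those costs stands an electronic interaction energy of -15.9 kcal/mol between the two distorted partners at the transition state at B3LYP-D3(BJ)/def2-SVP in the gas phase. The frontier orbitals of the two molecules come next. Partner A brings the HOMO of partner A at -7.3 eV at B3LYP-D3(BJ)/def2-SVP and the LUMO of partner A at -0.8 eV at B3LYP-D3(BJ)/def2-SVP. Partner B brings the HOMO of partner B at -6.1 eV at B3LYP-D3(BJ)/def2-SVP and the LUMO of partner B at -0.3 eV at B3LYP-D3(BJ)/def2-SVP. The gap from the HOMO of partner B to the LUMO of partner A at B3LYP-D3(BJ)/def2-SVP, 5.2 eV, is smaller than the gap from the HOMO of partner A to the LUMO of partner B at B3LYP-D3(BJ)/def2-SVP, 7.1 eV. For the step as a whole, the balance comes to a reaction energy of -74.5 kcal/mol at ωB97M-V/def2-TZVP//B3LYP-D3(BJ)/def2-SVP in the gas phase, in electronic energy, between the separate, relaxed molecules of the two sides.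

We go to the saddle point itself, which has a single imaginary frequency of 415i cm-1. Take the bond to the furyl-bearing carbon: the optimised structure has N2-C1 measuring 2.23 Å at the transition state. The forecast of 2.32 Å for N2-C1 turned out 0.09 Å too long, which counts as a hit. On the other side of the ring the structure has N5-C3 measuring 2.15 Å. The forecast of 2.20 Å for N5-C3 turned out 0.05 Å too long, which counts as a hit. N5-C3 at the transition state, 2.15 Å, is shorter than N2-C1, 2.23 Å. For scale, the finished ring has N2-C1 measuring 1.37 Å at the product end of the path and N5-C3 measuring 1.37 Å. The motion across the saddle point divides as well: N2-C1 makes up 35% of the stretching of the two forming bonds in the imaginary mode, and N5-C3 makes up 65% of the stretching of the two forming bonds in the imaginary mode.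

How far have the bonds come? By bond order is meant the Wiberg bond order in the IAO basis, by charge the IAO charge, at B3LYP-D3(BJ)/def2-SVP. The two new bonds stand at an N2-C1 bond order of 0.26 at the transition state and an N5-C3 bond order of 0.31. Inside the azide and the alkyne we find an N2-N4 bond order of 1.44, an N4-N5 bond order of 2.13 and a C1-C3 bond order of 2.41. N2-C1 has made 21% of its change in bond order, and N5-C3 has made 23% of its change in bond order. On average the two forming bonds stand at 22% of their change in bond order. At the transition state, N5-C3 and N2-C1 are about equally far along. Along the path the bonds change in one stage. The blind forecast that the transition state would be early holds: the saddle point is early.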